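`C[C:2]1=[CH:8][CH2:7][C:4](c2ncco2)=[CH:6][CH2:3]1`

A methyl group sits on C2 and an oxazole ring on C4 in the reaction drawn as `C[C:2]1=[CH:8][CH2:7][C:4](c2ncco2)=[CH:6][CH2:3]1>>C[c:2]1[cH:8][cH:7][c:4](-c2ncco2)[cH:6][cH:3]1.[H][H]`. The oxazole ring is joined to C4 through its carbon between nitrogen and oxygen. The step drawn here, read from left to right, is a loss of dihydrogen from a cyclohexa-1,4-diene to an arene.

What does the diene hold? Its carbocycle has six atoms. The two double bonds of that ring are C8-C2 and C6-C4, so each substituted carbon is one end of a double bond. The other ends, C8 and C6, each bear one hydrogen.

Where are the hydrogens that leave? C3 and C7 are the two methylene carbons of the ring. C3 bears H3 and C7 bears H7, and each of these carbons keeps its other hydrogen. C3 lies between C2 and C6, and C7 lies between C8 and C4. Two ring atoms separate C3 from C7 along either side of the ring. The methyl-bearing C2 is thus next to the carbon that gives up H3, and the oxazole-bearing C4 is next to the carbon that gives up H7.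

Which bonds change? The C3-H3 bond breaks and the H7-C7 bond breaks. The new bond is H7-H3, between two hydrogens that stand on different carbons in the diene. Within the ring, C7-C8, C7-C4, C2-C3 and C3-C6 each gain double-bond character. C8-C2 and C6-C4 are drawn as double bonds in the diene and as ring bonds of the arene.

What is new in the products? They are `C[c:2]1[cH:8][cH:7][c:4](-c2ncco2)[cH:6][cH:3]1` and dihydrogen, `[H][H]`. The new ring is a benzene ring, with the methyl group on C2 and the oxazole ring on C4, and C3 and C7 each bear one hydrogen.

Counted from the reactant at its lowest located minimum; in this class one molecule passes through the saddle point; all at B3LYP-D3(BJ)/def2-SVP in the gas phase, the geometries and harmonic frequencies too. Zero-point energy is what a molecule's vibrations keep at absolute zero; a barrier takes in its change from starting point to saddle point. The barrier goes from 47.2 kcal/mol in electronic energy to 42.6 kcal/mol with zero-point energy: by -4.6 kcal/mol. 74 reactions counted for the class: a median correction of -4.6 kcal/mol, four in five between -5.0 kcal/mol and -4.4 kcal/mol. A margin of 0.4 kcal/mol around the electronic barrier less 4.6 kcal/mol took in at least four in five of these reactions: keep it for a further reaction. Here: 47.2 kcal/mol less 4.6 kcal/mol leaves 42.6 kcal/mol, against 42.6 kcal/mol computed: 0.0 kcal/mol apart, inside the margin.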